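I start with the drawing. `Cl[C:8]([CH:4]=[CH2:7])=[CH2:3]` has a chlorine on C8, and C8 is bonded to C3 and C4. C3 and C7 are the two methylene ends. `FC(F)[CH:1]=[O:9]` has a difluoromethyl group on C1, and C1 carries the oxygen O9. I write out the whole step: `Cl[C:8]([CH:4]=[CH2:7])=[CH2:3].FC(F)[CH:1]=[O:9]>>FC(F)[C@@H:1]1[CH2:7][CH:4]=[C:8](Cl)[CH2:3][O:9]1`. C7-C1 forms. C3-O9 forms. The product ring holds six atoms. C4-C8 rises to a double bond. C7-C4 drops to a single bond. C8-C3 drops to a single bond. C1-O9 drops to a single bond.

Now the other member. Its aldehyde, `Clc1ccccc1[CH:1]=[O:9]`, puts a 2-chlorophenyl group on that same C1. The diene stays as it is. That is the one change. It sits directly on C1, an atom that gains a bond. Both paths here are exo.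

What was anticipated from the structures alone? The forecaster reasoned that a more electrophilic C1 should lower the barrier. The forecaster argued that the aryl ring would stabilize the aldehyde by conjugation, and that part of this would be lost as C1 turns tetrahedral. It reasoned that the two fluorines would pull hard on C1 with no conjugation to lose. The forecaster expected the difluoromethyl member to have the lower barrier, and it guessed a definite size for the gap.

The level is ωB97M-V/def2-TZVP//B3LYP-D3(BJ)/def2-SVP in the gas phase, the energies are given in electronic energy and a barrier is counted from the separated molecules, unless something else is named. The blind forecast that the difluoromethyl member would have the lower barrier holds: the barrier in electronic energy above the separated molecules at ωB97M-V/def2-TZVP//B3LYP-D3(BJ)/def2-SVP in the gas phase for the difluoromethyl member, 21.6 kcal/mol, is lower than that for the 2-chlorophenyl member, 26.7 kcal/mol. On the size of the gap, the blind forecast of 3.0 kcal/mol for the gap by which the difluoromethyl member would lie below the other, both barriers taken in electronic energy above the separated molecules at ωB97M-V/def2-TZVP//B3LYP-D3(BJ)/def2-SVP in the gas phase, came out 2.1 kcal/mol too small.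

I commit to that difference as the basis for everything that comes next. The barrier in electronic energy above the separated molecules at ωB97M-V/def2-TZVP//B3LYP-D3(BJ)/def2-SVP in the gas phase of the difluoromethyl member lies 5.1 kcal/mol below that of the 2-chlorophenyl member.

Now I turn to the transition states. By bond order is meant the Wiberg bond order in the IAO basis, by charge the IAO charge, at B3LYP-D3(BJ)/def2-SVP. The varied group sits on C1. The bond to ask about now is C7-C1. C7-C1 at the transition state of the difluoromethyl member, 2.08 Å, is shorter than that bond at the transition state of the 2-chlorophenyl member, 2.14 Å. The other new bond closes on O9, the oxygen attached to C1. I take C3-O9 next. C3-O9 at the transition state of the difluoromethyl member, 2.06 Å, is longer than that bond at the transition state of the 2-chlorophenyl member, 1.93 Å.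

Where does each saddle point stand on its path? The transition state of the difluoromethyl member is early, and the transition state of the 2-chlorophenyl member is central. How evenly have the two new bonds come in the 2-chlorophenyl member? C3-O9 and C7-C1 are about equally far along at the transition state of the 2-chlorophenyl member.

I check the four reacting atoms for charge. The two members are about the same in the charge on C7, the charge on C3, the charge on C1 and the charge on O9, all at the transition state.

Where does the step end? The reaction energy in electronic energy between the separate, relaxed molecules of the two sides at ωB97M-V/def2-TZVP//B3LYP-D3(BJ)/def2-SVP in the gas phase for the difluoromethyl member, -34.3 kcal/mol, is lower than that for the 2-chlorophenyl member, -27.2 kcal/mol.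

One more pair of barriers remains. The barrier in electronic energy above the separated molecules at B3LYP-D3(BJ)/def2-SVP in the gas phase for the difluoromethyl member, 15.0 kcal/mol, is lower than that for the 2-chlorophenyl member, 21.3 kcal/mol.

Does the C3-O9 distance at the transition state go along with the barrier here?

In this pair the lower barrier in electronic energy above the separated molecules at ωB97M-V/def2-TZVP//B3LYP-D3(BJ)/def2-SVP in the gas phase goes with the longer C3-O9 distance at the transition state.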